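The question is which bonds change in the step `[CH:2]#[N+:6][CH2-:1].C1C[CH:7]=[C:4](C2OCCO2)C1>>C1C[C@@H:7]2[CH2:1][N:6]=[CH:2][C@:4]2(C2OCCO2)C1`, how far each has come at the transition state, and how high the barrier stands. C4 carries a five-membered ring with two oxygen atoms, and C7, at the other end of the double bond, carries one hydrogen. That double bond lies in a five-membered carbon ring. C1 is a methylene end with a formal negative charge, bonded to N6, which has a formal positive charge. C2 is a terminal carbon with one hydrogen, triply bonded to N6. The step drawn here, read from left to right, is a 1,3-dipolar cycloaddition of a nitrile ylide to an alkene. Partner A is `[CH:2]#[N+:6][CH2-:1]`, which bears C1, C2 and N6, and partner B is `[CH:7]1=[C:4](C2OCCO2)CCC1`, which bears C4 and C7. Two bonds form, C2-C4 and C1-C7, and none breaks. The product holds a new five-membered ring with one nitrogen atom, fused to the old carbon ring.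

The forecaster judged the alkene to be unactivated. It reasoned that the filled orbital of the ylide would pair only weakly with the empty orbital of this alkene. The forecaster assumed that the loss of freedom on joining two molecules would add to the free energy barrier on top of the electronic one. The forecaster reasoned that C1 would be the nucleophilic end of the dipole (probably a mistake, since in this nitrile ylide that end is usually taken to be C2) and C7 the less substituted alkene carbon, so that the C1-C7 contact should develop first. The forecaster thought that C2-C4 would lag, since C4 would become quaternary. It expected a short C1-C7 contact and a long C2-C4 contact at the transition state, with C1-C7 the bond further along.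

Now the transition state. The optimised structure has lengths of 2.42 Å for C2-C4 and 2.53 Å for C1-C7 at the transition state. The forecast of 2.55 Å for C2-C4 turned out 0.13 Å too long, which counts as a hit. The forecast of 2.15 Å for C1-C7 turned out 0.38 Å too short. By bond order is meant the Wiberg bond order in the IAO basis, by charge the IAO charge, at B3LYP-D3(BJ)/def2-SVP. The bond order of C2-C4 at the transition state, 0.21, and that of C1-C7, 0.22, are about the same. C2-C4 has made 21% of its change in bond order at the transition state, and C1-C7 has made 22% of its change in bond order. The blind forecast that C1-C7 would be further along than C2-C4 at the transition state does not hold: at the transition state, C1-C7 and C2-C4 are about equally far along. Along the path C1-C7 and C2-C4 change together, and the path runs in one stage. The saddle point is early.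

The drawn double bond C4-C7 drops to a single bond, and the drawn triple bond C2-N6 drops to a double bond. At the saddle point the calculation has a C4-C7 bond order of 1.62 at the transition state, and beside it stands an N6-C1 bond order of 1.45.

Which partner gives electrons? Partner A has given up 0.09 e of charge at the transition state, and partner B has taken up 0.09 e of charge at the transition state.

How high is the barrier, and where does the step end? Unless something else is named, barriers are counted from the separated molecules and given in free energy (harmonic, 1 M), in the gas phase, at ωB97M-V/def2-TZVP//B3LYP-D3(BJ)/def2-SVP. The step needs an 18.9 kcal/mol barrier in free energy (harmonic, 1 M) above the separated molecules at ωB97M-V/def2-TZVP//B3LYP-D3(BJ)/def2-SVP in the gas phase. The blind forecast of 19.0 kcal/mol for the barrier in free energy (harmonic, 1 M) above the separated molecules at ωB97M-V/def2-TZVP//B3LYP-D3(BJ)/def2-SVP in the gas phase turned out 0.1 kcal/mol too high, which counts as a hit. The path ends at a reaction energy of -61.0 kcal/mol in free energy (harmonic, 1 M) between the separate, relaxed molecules of the two sides at ωB97M-V/def2-TZVP//B3LYP-D3(BJ)/def2-SVP in the gas phase.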